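`O=c1o[c:2](C(F)(F)F)[cH:7][cH:5][cH:8]1.OC[C:9]#[CH:3]>>O=C1O[C@:2]2(C(F)(F)F)[CH:7]=[CH:5][C@H:8]1[C:9](CO)=[CH:3]2`

`C[c:2]1oc(=O)[cH:8][cH:5][cH:7]1.OC[C:9]#[CH:3]>>C[C@@:2]12OC(=O)[C@@H:8]([CH:5]=[CH:7]1)[C:9](CO)=[CH:3]2`

Read from left to right, both reactions drawn here are of one class: each is a Diels-Alder reaction of a 2-pyrone with an alkyne.

The trifluoromethyl member carries a trifluoromethyl group on C2 of the pyrone, and the methyl member carries a methyl group on that same carbon; the two drawings differ in nothing else. The pyrone is a six-membered ring with one oxygen in it, and that ring oxygen stands between C2 and the carbonyl carbon. Going round from C2 the other way, the ring carbons are C7, C5 and C8, and C8 is bonded to the carbonyl carbon. The partner in both reactions is the same small alcohol: a terminal alkyne with hydrogen on C3 and a hydroxymethyl group on C9.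

Two bonds form in each reaction: C8-C9 and C2-C3. No bond breaks. In the pyrone ring, C7-C2 and C8-C5 drop to single bonds and C5-C7 rises to a double bond, while the triple bond C9-C3 becomes a double bond. The changed group stands directly on C2, an atom that gains a bond, and it stays there in the product, where C2 also holds the ring oxygen, C7 and C3. Each product is a bridged bicyclic lactone with C2 and C8 as bridgeheads, linked by three two-atom bridges: the ester unit, C5-C7 and C9-C3. The hydroxymethyl group stands on C9, next to bridgehead C8.

Gaps of 1.0 kcal/mol or less are left uncalled; both members' barriers are counted from the separated molecules; one set of geometries, from the gas phase, serves both media; the numbers compared are electronic energies at B3LYP-D3(BJ)/def2-SVP.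

For the trifluoromethyl member the barrier in the gas phase is 15.8 kcal/mol, for the methyl member it is 18.1 kcal/mol, a gap of 2.3 kcal/mol with the trifluoromethyl member as the lower.

The trifluoromethyl member's barrier stands at 16.5 kcal/mol and the methyl member's at 18.8 kcal/mol in a conductor-like polarizable continuum model of toluene: the trifluoromethyl member has the lower barrier, by 2.3 kcal/mol.

The trifluoromethyl member's barrier moves by +0.7 kcal/mol from the gas phase to the conductor-like model of toluene, the methyl member's by +0.7 kcal/mol; the gap, the methyl member's barrier less the trifluoromethyl member's, stays at +2.3 kcal/mol: unchanged to the tenth.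

With 533 pairs of 315 reactions of this class counted, barriers move by 0.7 kcal/mol in the median, gaps by 0.2 kcal/mol, each taken without its sign; in eight of ten pairs the gap moves by 0.5 kcal/mol at most; the order that is called in the gas phase, in 344 pairs, stands in the conductor-like model of toluene in 320, is turned round in none and is too close to call in 24; this pair is one of those counted.

As for a further pair of this class, what the gap is in the gas phase serves as the estimate in the conductor-like model of toluene, and eight of ten stay within 0.5 kcal/mol of that; the barriers themselves move at least twice as far: 0.7 kcal/mol in the median against 0.2 kcal/mol; these numbers leave aside how near the continuum model comes to the truth.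

Worked on this pair: a move of 0.0 kcal/mol, within the allowance of 0.5 kcal/mol; the order of the two holds, with the trifluoromethyl member the lower in the gas phase as in the conductor-like model of toluene.

How often such an estimate holds was counted on some computed cases of the class; for further cases it may hold less often.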